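`C[C:4](C)=[CH:10]C(F)F.C1CC1[C:5](=[O:8])[O:9][OH:7]`

Question: how high is the barrier of this step, and how does its value depend on the kind of energy and on the level of theory?

C4 carries two methyl groups, C10 carries a hydrogen and a difluoromethyl group, and these two carbons share the double bond. In the other molecule, H7 sits on O7, O9 links O7 to C5, and C5 also bears the carbonyl oxygen O8 and a cyclopropyl group. The step as drawn is `C[C:4](C)=[CH:10]C(F)F.C1CC1[C:5](=[O:8])[O:9][OH:7]>>C[C:4]1(C)[C@@H:10](C(F)F)[O:7]1.C1CC1[C:5]([OH:8])=[O:9]`. C4-O7, C10-O7 and H7-O8 form, while O7-H7 and O7-O9 break. C4-C10 drops to a single bond, C5-O8 drops to a single bond, and O9-C5 rises to a double bond.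

The step drawn here, read from left to right, is an epoxidation of an alkene by a peracid (the Prilezhaev reaction).

The forecaster reasoned that the two methyl groups would raise the nucleophilicity of the double bond. It expected the difluoromethyl group to pull electron density out of the pi system. The forecaster reasoned that the rate should track the electron richness of the alkene. It expected a barrier a bit above that of a plain trisubstituted alkene. The forecaster reasoned that two strong carbon-oxygen bonds would replace the weak oxygen-oxygen bond. It expected the lost carbon-carbon pi bond and the new epoxide ring to offset only part of that gain.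

The setting, unless another is named: electronic energy, ωB97M-V/def2-TZVP//B3LYP-D3(BJ)/def2-SVP, the gas phase, with a barrier measured from the separated molecules. The calculation yields a barrier that comes to 23.5 kcal/mol in electronic energy above the separated molecules at ωB97M-V/def2-TZVP//B3LYP-D3(BJ)/def2-SVP in the gas phase. The blind forecast of 18.0 kcal/mol for the barrier in electronic energy above the separated molecules at ωB97M-V/def2-TZVP//B3LYP-D3(BJ)/def2-SVP in the gas phase proved 5.5 kcal/mol too low.

Zero-point energy is the vibrational energy that a molecule keeps even at absolute zero. Adding that term leads to a barrier that comes to 23.1 kcal/mol in electronic energy with zero-point energy above the separated molecules at ωB97M-V/def2-TZVP//B3LYP-D3(BJ)/def2-SVP in the gas phase. Enthalpy comes next, with a barrier that comes to 23.2 kcal/mol in enthalpy above the separated molecules at ωB97M-V/def2-TZVP//B3LYP-D3(BJ)/def2-SVP in the gas phase. The step to free energy brings a barrier that comes to 34.6 kcal/mol in free energy (harmonic, 1 atm) above the separated molecules at ωB97M-V/def2-TZVP//B3LYP-D3(BJ)/def2-SVP in the gas phase. Its other standard state gives a barrier that comes to 32.7 kcal/mol in free energy (harmonic, 1 M) above the separated molecules at ωB97M-V/def2-TZVP//B3LYP-D3(BJ)/def2-SVP in the gas phase. The treatment of the low modes arrives at a barrier that comes to 36.0 kcal/mol in free energy (low modes after Grimme, 1 atm) above the separated molecules at ωB97M-V/def2-TZVP//B3LYP-D3(BJ)/def2-SVP in the gas phase. With the other standard state, that treatment yields a barrier that comes to 34.1 kcal/mol in free energy (low modes after Grimme, 1 M) above the separated molecules at ωB97M-V/def2-TZVP//B3LYP-D3(BJ)/def2-SVP in the gas phase.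

The level of theory is the remaining question, with the geometries kept. On the geometries optimised at B3LYP-D3(BJ)/def2-SVP, the saddle point's and those of the minima on both sides, the barrier in electronic energy above the separated molecules in the gas phase comes to 11.1 kcal/mol at B3LYP-D3(BJ)/def2-SVP, 27.5 kcal/mol at M06-2X/def2-TZVP, 14.9 kcal/mol at PBE0-D3(BJ)/def2-SVP, 17.8 kcal/mol at PBE0-D3(BJ)/def2-TZVP and 23.5 kcal/mol at ωB97M-V/def2-TZVP. Set against the geometry's own level, from B3LYP-D3(BJ)/def2-SVP to PBE0-D3(BJ)/def2-SVP//B3LYP-D3(BJ)/def2-SVP the barrier, counted from the separated molecules, rises by 3.8 kcal/mol; both barriers are in electronic energy in the gas phase. With the basis set of the final entry, from B3LYP-D3(BJ)/def2-SVP to PBE0-D3(BJ)/def2-TZVP//B3LYP-D3(BJ)/def2-SVP the barrier, counted from the separated molecules, rises by 6.7 kcal/mol; both barriers are in electronic energy in the gas phase. The third comparison is this one: from B3LYP-D3(BJ)/def2-SVP to M06-2X/def2-TZVP//B3LYP-D3(BJ)/def2-SVP the barrier, counted from the separated molecules, rises by 16.4 kcal/mol; both barriers are in electronic energy in the gas phase.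

The path ends with a reaction energy that comes to -53.9 kcal/mol in electronic energy between the minima at the two ends of the path at ωB97M-V/def2-TZVP//B3LYP-D3(BJ)/def2-SVP in the gas phase. The same minima have a reaction energy that comes to -53.8 kcal/mol in electronic energy between the minima at the two ends of the path at B3LYP-D3(BJ)/def2-SVP in the gas phase. The separated molecules show a reaction energy that comes to -51.9 kcal/mol in electronic energy between the separate, relaxed molecules of the two sides at ωB97M-V/def2-TZVP//B3LYP-D3(BJ)/def2-SVP in the gas phase. The blind forecast of -50.0 kcal/mol for the reaction energy in electronic energy between the separate, relaxed molecules of the two sides at ωB97M-V/def2-TZVP//B3LYP-D3(BJ)/def2-SVP in the gas phase proved 1.9 kcal/mol too high, which counts as a hit.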